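What could the forecaster see, and what could it not? It saw the structures, the bonds that change, the level and the medium, and it saw no number from the calculation. The structures it had were these: `C1CC([N:1]([C@H]2CCC[C@@H]3[C@H]4N(C([C@@H]4[C@@H](C)O)=O)C(C(O)=O)=C32)CCC[CH2:3][Br:2])CC1>>C1CC[C@@H]2[C@@H]3[C@H](C(=O)N3C(C(O)=O)=C2[C@H]1[N+:1]1([CH2:3]CCC1)C1CCCC1)[C@H](O)C.[Br-:2]`. The drawing shows a ring closure in which an amine displaces bromide from its own chain. In the reactant N1 carries a cyclopentyl group, a ring carbon and a four-carbon chain that ends in C3 and Br2. The product has a five-membered ring around a positively charged nitrogen, and a bromide ion stands beside it. N1-C3 forms and C3-Br2 breaks. Two things have to be known: how high the barrier is, and how long each of these bonds is at the transition state.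

The forecaster reasoned that charge would separate in this step. It reasoned that in the gas phase only the attraction between the developing ammonium centre and the departing bromide would stabilise that separation. The forecaster expected a late transition state for that reason. The forecaster thought that closing a five-membered ring would lower the barrier, and that bromide as a leaving group and a primary carbon would lower it too. The forecaster thought that the groups on N1 would raise the barrier, and that the tether would bend the approach to C3. From that balance the forecaster inferred a single value for the barrier. It expected N1-C3 to be fairly developed at the transition state, and it expected C3-Br2 to be stretched well beyond its normal length.

What can test this? OrbMol v2 (a neural network potential) yielded both energies and geometries. Energies are gas-phase free energy (298 K, 1 atm, low modes treated after Grimme), measured from the minimum on the reactant side.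

How high, then, is the step? The calculation puts it at a 29.6 kcal/mol barrier. The blind guess of 23.0 kcal/mol for the barrier lies 6.6 kcal/mol under the calculated value. And what separates reactant and products? The answer is a reaction energy of 10.8 kcal/mol, from one end of the path to the other, with the products still together as an ion pair. The path began from a single initial conformer.

Next come the bonds, and a word on the yardstick is needed: the Wiberg bond orders were taken from GFN2-xTB. Take the forming bond, where the computed structure has N1-C3 measuring 2.07 Å in the transition structure. The forecast of 2.05 Å for N1-C3 is 0.02 Å shorter than the calculated value. What is the scale for that distance? The calculation supplies N1-C3 measuring 1.53 Å at the end of the path. How much bonding does the distance carry? The answer is N1-C3 with a bond order of 0.31 at the transition state.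

The breaking bond needs a reference too, and the computed value is C3-Br2 measuring 1.95 Å at the reactant end of the path. How much of it remains at the transition state? The computation shows C3-Br2 with a bond order of 0.57 at the saddle, and the geometry has C3-Br2 at 2.49 Å at the saddle point. The guess of 2.60 Å for C3-Br2 is 0.11 Å longer than the calculated value. By these bond orders and lengths, the transition state lies earlier than the forecaster expected. The potential was trained to match ωB97M-V with def2-TZVPD. The reaction energy is uphill only because nothing solvates the ions in the gas phase: in a polar solvent such a ring closure runs downhill, to the ammonium salt.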